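The groups at the reacting atoms can be read from the step as drawn: `c1cc([C:6]#[N+:1][S-:9])ccc1C1CC1.Br[C:3]#[CH:2]>>Br[c:3]1[s:9][n:1][c:6](-c2ccc(C3CC3)cc2)[cH:2]1`. The step drawn here, read from left to right, is a 1,3-dipolar cycloaddition of a nitrile sulfide to an alkyne. The nitrile sulfide `[S-:9][N+:1]#[C:6]c1ccc(C2CC2)cc1` has a chain of three reacting atoms: C6, N1 and S9. C6 is joined to N1 by a triple bond, N1 carries a formal positive charge, and S9, bonded to N1, carries a formal negative charge and has no further substituent. At its other side C6 bears a benzene ring, and that ring carries a cyclopropyl group para to C6. The alkyne `[CH:2]#[C:3]Br` has the triple bond C2-C3, with a bromine atom on C3 and one hydrogen on C2. The product `Br[c:3]1[cH:2][c:6](-c2ccc(C3CC3)cc2)[n:1][s:9]1` is a neutral isothiazole, whose five-membered ring consists of S9, N1, C6, C2 and C3. Two bonds are new on the product side. C6-C2 joins the aryl-bearing carbon of the nitrile sulfide to the hydrogen-bearing carbon of the alkyne, and S9-C3 joins the sulfur atom to the bromine-bearing carbon. C6-N1 and C2-C3, each a triple bond on the left, are ring bonds on the right, and neither is triple there. The formal charges on N1 and S9 have no counterpart in the product. In the new ring the bromine-bearing C3 has S9 and C2 as its neighbours. Reaction energies are differences between the separate, relaxed molecules of the two sides; the energies are electronic, in the gas phase; the geometries come from B3LYP-D3(BJ)/def2-SVP and stay the same at both levels. This step's reaction energy reads -83.5 kcal/mol at B3LYP-D3(BJ)/def2-SVP and -81.3 kcal/mol at B3LYP-D3(BJ)/def2-TZVP: the reaction energy shifts by +2.2 kcal/mol. Among the 396 steps counted for this class, the shift has a median of +3.0 kcal/mol, eight of ten from +1.8 kcal/mol to +4.3 kcal/mol; this step, one of those counted, lies inside that span. For a further step of this class, add 3.0 kcal/mol to its reaction energy at B3LYP-D3(BJ)/def2-SVP to estimate the one at B3LYP-D3(BJ)/def2-TZVP, give or take 1.3 kcal/mol (how far the span above reaches from its median); such a margin covers the move from one level to the other and says nothing of the error left at the second. For this step the rule yields -83.5 kcal/mol plus 3.0 kcal/mol, that is -80.5 kcal/mol; at B3LYP-D3(BJ)/def2-TZVP the calculation gives -81.3 kcal/mol, 0.8 kcal/mol away, inside the margin.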